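Both reactions share the partner `CSO`, and in both this partner meets a terminal triple bond whose inner carbon carries a methylene group. The ethoxy member is drawn as `CCOC[C:6]#[CH:1].C[S:4][OH:7]>>CCOC/[CH:6]=[CH:1]/[S@:4](C)=[O:7]`. Reading the labels, C6-H7 forms, C1-S4 forms and O7-H7 breaks in the same step, and O7 stays on S4.

What differs is one group. The methylene carbon on C6 bears an ethoxy group in `[CH:1]#[C:6]COCC` and a 2-fluorophenyl ring in `[CH:1]#[C:6]Cc1ccccc1F`. This group stands on none of the atoms that gain or lose a bond. It sits one carbon away from C6. What does the change do to the barrier? And which of the reacting bonds, if any, differ between the two transition states?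

Take the barrier. Unless something else is named, an energy here is an electronic energy at ωB97M-V/def2-TZVP on geometries from B3LYP-D3(BJ)/def2-SVP in the gas phase and a barrier is counted from the complex of the two partners. In the calculation, from the 2-fluorophenyl member to the ethoxy member the barrier in electronic energy above the complex of the two partners at ωB97M-V/def2-TZVP//B3LYP-D3(BJ)/def2-SVP in the gas phase goes down by 1.1 kcal/mol, from 23.1 kcal/mol to 22.0 kcal/mol.

Now the transition states, bond by bond. Charges are IAO charges and bond orders are Wiberg bond orders in the IAO basis, at B3LYP-D3(BJ)/def2-SVP. The optimised structures give a distance for each of the three bonds drawn as forming or breaking. The 2-fluorophenyl member has C6-H7 at 1.47 Å and C1-S4 at 2.35 Å and O7-H7 at 1.15 Å at the transition state of the 2-fluorophenyl member. The ethoxy member has C6-H7 at 1.46 Å and C1-S4 at 2.31 Å and O7-H7 at 1.16 Å at the transition state of the ethoxy member.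

C6 is the reacting atom nearest the changed group, and the bond it forms is C6-H7. The hydrogen in that bond comes from O7-H7, so these two bonds are the pair to ask about next. How do they stand across the two members? The two members are about the same in the C6-H7 distance, the O7-H7 distance, the charge on C6, the charge on C1, the charge on S4, the charge on O7 and the charge on H7, all at the transition state. And how do they stand within each member? O7-H7 and C6-H7 are about equally far along at the transition state of the 2-fluorophenyl member, and C6-H7 and O7-H7 are about equally far along at the transition state of the ethoxy member.

That leaves the bond at the other end of the triple bond, where S4 meets C1. C1-S4 at the transition state of the ethoxy member, 2.31 Å, is shorter than that bond at the transition state of the 2-fluorophenyl member, 2.35 Å. Within the ethoxy member, C1-S4 is further along than O7-H7 at the transition state of the ethoxy member.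

Where on the path do these saddle points lie? The transition state is early in both members.

Where does the step end? The ethoxy member arrives at `CCOC/[CH:6]=[CH:1]/[S@:4](C)=[O:7]` and the 2-fluorophenyl member at `C[S@@:4](=[O:7])/[CH:1]=[CH:6]/Cc1ccccc1F`, each with C1 and C6 joined by a double bond and S4 doubly bonded to O7. For the energy of the whole step, the reaction energy in electronic energy between the minima at the two ends of the path at ωB97M-V/def2-TZVP//B3LYP-D3(BJ)/def2-SVP in the gas phase for the ethoxy member, -22.6 kcal/mol, is higher than that for the 2-fluorophenyl member, -24.0 kcal/mol.

How far does the barrier depend on the method? The 2-fluorophenyl member has a barrier of 20.6 kcal/mol in electronic energy above the complex of the two partners at B3LYP-D3(BJ)/def2-SVP in the gas phase for the 2-fluorophenyl member. The ethoxy member has a barrier of 20.6 kcal/mol in electronic energy above the complex of the two partners at B3LYP-D3(BJ)/def2-SVP in the gas phase for the ethoxy member.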